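Notes for later. On seeing `O(C(/C([C@:3](OCC(F)(F)F)([NH+:7]1CCCC1)[O-:2])=C(/C=C/C=C(C)/C=C/C1=C(CCCC1(C)C)C)C)=O)CC.[nH:9]1[c:4](=[O:6])cccc1>>C1(CCCC(C)=C1/C=C/C(=C/C=C/C(C)=C(/C(OCC)=O)[C@:3](OCC(F)(F)F)([N:7]1CCCC1)[OH:2])C)(C)C.[OH:6][c:4]1cccc[n:9]1`, the forecaster pictured the pyridone as a bridge between the two charged centres of the substrate.

The change drawn is a proton relay by way of 2-pyridone which converts a zwitterionic tetrahedral adduct into the neutral one.

Reading the drawing: in the substrate C3 carries O2 with a formal negative charge, N7 with a formal positive charge and H7, and an oxygen of the trifluoroethoxy group. In the pyridone H9 sits on N9, and O6 is double-bonded to C4. In the products the former H9 sits on O2 and the former H7 sits on O6. So O2-H9 and H7-O6 form, while N7-H7 and N9-H9 break.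

Now the forecaster's reasoning on the energy. The forecaster reasoned that in the gas phase nothing would screen the alkoxide and the ammonium centre from each other. It judged that neutralising them should be strongly downhill. The forecaster inferred a low barrier from that. The forecaster assumed that zero-point loss in the two stretching modes would bring the free energy barrier down further.

Then its reasoning on the geometry. The forecaster thought O2 would be by far the strongest base present. It also reasoned that the proton on N9 would be much easier to remove than O6 would be to protonate, so H9 should be transferred further than H7. N9-H9 should be clearly stretched, and H7-O6 should be a short contact.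

Both energies and geometries rest on a neural network potential, OrbMol v2. Barriers start from the minimum at the start of the path, in gas-phase free energy (298 K, 1 atm, low modes treated after Grimme); at the reactant end the molecules form a single complex.

For the step as a whole the calculation returns a -0.8 kcal/mol reaction energy from the first minimum to the last, where the products remain together as one complex. At this level, and between these two minima, the step is less downhill than the forecaster expected. Next comes a barrier of 2.9 kcal/mol. The blind guess of 2.5 kcal/mol for the barrier lies 0.4 kcal/mol under the calculated value. One conformer and arrangement of the partners was followed, and a lower one may exist.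

Now the geometry. The Wiberg bond orders come from GFN2-xTB.

Take H9 on the pyridone side, where the optimised structures have N9-H9 of length 1.05 Å at the reactant end of the path and an N9-H9 distance of 1.34 Å at the transition state. The guess of 1.30 Å for N9-H9 is 0.04 Å shorter than the calculated value. The same atom pair carries a bond order of 0.38 for N9-H9. On the oxygen of the substrate the saddle point has O2-H9 of length 1.16 Å in the transition structure and a bond order of 0.48 for O2-H9. The product picture has an O2-H9 separation of 0.98 Å in the path's last minimum.

Over to H7 on the amine nitrogen, with an N7-H7 separation of 1.04 Å at the path's start and an N7-H7 distance of 1.08 Å at the saddle point. The saddle point also shows a bond order of 0.73 for N7-H7. N9-H9 at the saddle, 1.34 Å, is longer than N7-H7, 1.08 Å.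

The two carbon-oxygen bonds at the saddle point come with a bond order of 1.13 for C3-O2 in the transition state and a bond order of 1.40 for O6-C4.

One contact remains, the one between H7 and the pyridone oxygen. The product picture has H7-O6 of length 1.00 Å at the product end of the path. The saddle point has a bond order of 0.16 for H7-O6 at the saddle point and an H7-O6 distance of 1.56 Å in the transition state. The forecast of 1.40 Å for H7-O6 is 0.16 Å shorter than the calculated value. The potential stands in for ωB97M-V/def2-TZVPD. One shift fitted to DFT on steps of this kind lowered the energy of the saddle point by three tenths of a kcal/mol.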